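Which carbon of propene, `[CH2:7]=[CH:9]C`, ends up bonded to sulfur when the nitrile sulfide `O=C(c1ccc([C:5]#[N+:3][S-:8])cc1)C(F)(F)F` adds to it? The question marks a fork between two rival paths from the same pair of molecules. In the nitrile sulfide, the aryl-bearing carbon C5 is joined to N3, and N3 to the terminal sulfur S8; the aryl ring carries a trifluoroacetyl group para to C5. In propene, C9 bears the methyl group and C7 is the methylene end.

The two ends of each molecule can pair in two ways. On the substituted carbon at carbon path, C5-C9 and S8-C7 form: `O=C(c1ccc([C:5]#[N+:3][S-:8])cc1)C(F)(F)F.C[CH:9]=[CH2:7]>>C[C@H:9]1[C:5](c2ccc(C(=O)C(F)(F)F)cc2)=[N:3][S:8][CH2:7]1`. On the substituted carbon at sulfur path, the pairing is swapped, and C5-C7 and S8-C9 form: `O=C(c1ccc([C:5]#[N+:3][S-:8])cc1)C(F)(F)F.C[CH:9]=[CH2:7]>>C[C@@H:9]1[S:8][N:3]=[C:5](c2ccc(C(=O)C(F)(F)F)cc2)[CH2:7]1`. The products are `C[C@@H:9]1[CH2:7][S:8][N:3]=[C:5]1c1ccc(C(=O)C(F)(F)F)cc1` and `C[C@H:9]1[CH2:7][C:5](c2ccc(C(=O)C(F)(F)F)cc2)=[N:3][S:8]1`, each with a five-membered ring. On either path, C5-N3 is triple as drawn in the reactant and double as drawn in the product, and the carbon-carbon double bond of propene drops to a single bond.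

Three matters are open. How far have the new bonds come at each transition state? What barrier does each path have from the common zero? And where do the two transition states differ?

The new bonds come up for inspection now, and charges are IAO charges and bond orders are Wiberg bond orders in the IAO basis, at B3LYP-D3(BJ)/def2-SVP. In the calculation, C5-C9 has made 28% of its change in bond order at the transition state of the substituted carbon at carbon path, and S8-C7 has made 26% of its change in bond order. Across the fork, C5-C7 has made 28% of its change in bond order at the transition state of the substituted carbon at sulfur path, and S8-C9 has made 23% of its change in bond order. As for the position of these saddle points, the transition state is early in both paths.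

How high are the two barriers? Unless something else is named, an energy here is an electronic energy at ωB97M-V/def2-TZVP on geometries from B3LYP-D3(BJ)/def2-SVP in the gas phase, and a barrier is counted from the separated molecules. The computed comparison is this pair of heights: going from the substituted carbon at sulfur path to the substituted carbon at carbon path raises the barrier in electronic energy above the separated molecules at ωB97M-V/def2-TZVP//B3LYP-D3(BJ)/def2-SVP in the gas phase by 1.1 kcal/mol, from 8.7 kcal/mol to 9.8 kcal/mol. The substituted carbon at sulfur path is favoured over the substituted carbon at carbon path, of the paths computed.

What of the two products? For the overall reactions, the reaction energy in electronic energy between the separate, relaxed molecules of the two sides at ωB97M-V/def2-TZVP//B3LYP-D3(BJ)/def2-SVP in the gas phase on the substituted carbon at sulfur path, -54.8 kcal/mol, and that on the substituted carbon at carbon path, -54.0 kcal/mol, are about the same.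

Attention then turns to the transition states themselves, one atom at a time. What charge does the carbon C5 carry? Here, the charge on C5 at the transition state of the substituted carbon at sulfur path, 0.11 e, and that at the transition state of the substituted carbon at carbon path, 0.09 e, are about the same. And the sulfur S8? At this atom, the charge on S8 at the transition state of the substituted carbon at carbon path, 0.08 e, is more positive than that at the transition state of the substituted carbon at sulfur path, 0.04 e.

How is charge placed on the two propene carbons? One transition state has -0.14 e on C9 at the transition state of the substituted carbon at carbon path beside -0.28 e on C7. Its rival has -0.09 e on C9 at the transition state of the substituted carbon at sulfur path beside -0.32 e on C7.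

A final comparison concerns the method used for the geometries: the barrier in electronic energy above the separated molecules at B3LYP-D3(BJ)/def2-SVP in the gas phase on the substituted carbon at sulfur path, 4.2 kcal/mol, is lower than that on the substituted carbon at carbon path, 5.7 kcal/mol.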